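`N#Cc1cccc(/[C:3]([CH3:7])=[CH:1]/[CH:6]=[O:4])c1`

Start at C3, the carbon a chemist would look at on the drawing. It carries the aryl ring with its cyano group and the methyl carbon C7, and a double bond joins it to C1. Next along the chain stands C6, the aldehyde carbon, with O4 as its carbonyl oxygen. The step as drawn is `N#Cc1cccc(/[C:3]([CH3:7])=[CH:1]/[CH:6]=[O:4])c1>>N#Cc1cccc([C:3](=[CH2:7])/[CH:1]=[CH:6]\[OH:4])c1`.

The step drawn here, read from left to right, is a [1,5] sigmatropic shift of hydrogen from a methyl group, cis to the carbonyl group, to the oxygen of an enone or enal, giving a dienol.

The drawing shows H7 leaving C7 for O4: H7-O4 forms and H7-C7 breaks. C7-C3 rises to a double bond, as does C1-C6, while C3-C1 drops to a single bond and C6-O4 drops to a single bond.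

The forecaster reasoned that a pericyclic path of this sort would leave no room for an intermediate, so it expected one stage. It pictured H7 roughly midway between carbon and oxygen at the saddle point, and it concluded that the two bonds would change together. The forecaster judged that the step would be clearly uphill, since the dienol would trade a strong carbon-oxygen double bond for a carbon-carbon double bond and an oxygen-hydrogen bond. It reasoned that an uphill step should have a late saddle point resembling the dienol. The forecaster reasoned that the methyl carbon-hydrogen bond would be strong and weakly polarized, so it expected a thermally demanding shift.

What follows is electronic energy at B3LYP-D3(BJ)/def2-SVP in the gas phase, with each barrier counted from the minimum at the reactant end of the path, wherever nothing else is named. By bond order is meant the Wiberg bond order in the IAO basis.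

Follow H7 between O4 and C7: once 23% of the stretch of the path in which the bonds change lies behind, the electronic energy at B3LYP-D3(BJ)/def2-SVP in the gas phase has come to 17.2 kcal/mol above the minimum at the reactant end of the path; H7-O4 measures 1.55 Å (bond order 0.14), H7-C7 measures 1.14 Å (0.76).

Where does the transition state lie? The transition state is reached at 42% of the stretch of the path in which the bonds change. As to the character of that saddle point, the blind forecast that the transition state would be late does not hold: at the transition state the two forming and breaking bonds stand, on average, at 53% of their change in bond order; under 40% counts as early and over 60% as late, so it is central; the per cent of the stretch measures something else, the place on the way.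

How do H7-C7 and H7-O4 stand against each other at the transition state? At the transition state, H7-C7 and H7-O4 are about equally far along. Bond by bond, H7-C7 is half changed at 40% of the stretch of the path in which the bonds change, and H7-O4 is half changed at 42% of that stretch. The sequence of the two bonds: the blind forecast that the two bonds would change together along the path is left without a verdict here.

The calculation arrives at a 28.1 kcal/mol barrier in electronic energy above the minimum at the reactant end of the path at ωB97M-V/def2-TZVP//B3LYP-D3(BJ)/def2-SVP in the gas phase. Beside it stands a 26.1 kcal/mol barrier in electronic energy above the minimum at the reactant end of the path at B3LYP-D3(BJ)/def2-SVP in the gas phase. The blind forecast of 33.0 kcal/mol for the barrier in electronic energy above the minimum at the reactant end of the path at B3LYP-D3(BJ)/def2-SVP in the gas phase lies 6.9 kcal/mol over the calculated value.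

The blind forecast that the path would run in one stage holds: the path has a single stage.

Then look again at H7-O4 and H7-C7: once 74% of the stretch of the path in which the bonds change lies behind, the electronic energy at B3LYP-D3(BJ)/def2-SVP in the gas phase has come to 16.5 kcal/mol above the minimum at the reactant end of the path; H7-O4 measures 0.99 Å (bond order 0.73), H7-C7 measures 1.75 Å (0.11).

From the point at 74% of that stretch the energy has 7.1 kcal/mol yet to fall to the minimum at the product end of the path. The calculation gives a reaction energy of 9.4 kcal/mol in electronic energy between the minima at the two ends of the path at B3LYP-D3(BJ)/def2-SVP in the gas phase.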